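Let us put the step on the board: `CC[C:6](C)=[C:8]=O.CC[C:4](C)=[C:9]=O>>CC[C@@:6]1(C)[C:8](=O)[C@@:4](C)(CC)[C:9]1=O`. Two bonds have to be made, C6-C9 and C8-C4, and no bond breaks outright. C6-C8 drops to a single bond, and C4-C9 drops to a single bond. The step drawn here, read from left to right, is a [2+2] cycloaddition of two ketenes to a cyclobutane-1,3-dione.

Both molecules on the left are the same ketene. C6 and C4 each carry a methyl and an ethyl group, and C8 and C9 each carry an oxygen. On the right, C6, C8, C4 and C9 make a ring of four atoms. C8 and C9 keep their oxygens as carbonyl groups, and each of them is bonded to both C6 and C4.

How high does the saddle point lie between these two sides? How far apart in energy are the two sides themselves? And how far does each number differ from one level of theory to another?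

The saddle point and the minima on both sides were optimised at B3LYP-D3(BJ)/def2-SVP, and every other level we use is a single point on those geometries. We need one convention on the board: energies are given in electronic energy at B3LYP-D3(BJ)/def2-SVP in the gas phase, unless something else is named, and a barrier is counted from the separated molecules.

The climb from the two ketenes to the saddle point comes out as a barrier of 14.5 kcal/mol in electronic energy above the separated molecules at B3LYP-D3(BJ)/def2-SVP in the gas phase. Across the whole step the calculation finds a reaction energy of -33.7 kcal/mol in electronic energy between the separate, relaxed molecules of the two sides at B3LYP-D3(BJ)/def2-SVP in the gas phase.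

Now we hold those geometries and turn to the single points, one basis set after the other.

What is the climb with the first basis set? Our first single point gives a barrier of 16.6 kcal/mol in electronic energy above the separated molecules at M06-2X/6-31G(d)//B3LYP-D3(BJ)/def2-SVP in the gas phase. Going from B3LYP-D3(BJ)/def2-SVP to M06-2X/6-31G(d)//B3LYP-D3(BJ)/def2-SVP, in electronic energy in the gas phase, raises the barrier, counted from the separated molecules, by 2.0 kcal/mol. For the two sides of the step, the same single points give a reaction energy of -36.7 kcal/mol in electronic energy between the separate, relaxed molecules of the two sides at M06-2X/6-31G(d)//B3LYP-D3(BJ)/def2-SVP in the gas phase.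

And with the second basis set, what goes on the board? We write down a barrier of 17.7 kcal/mol in electronic energy above the separated molecules at M06-2X/6-311+G(d,p)//B3LYP-D3(BJ)/def2-SVP in the gas phase. Going from B3LYP-D3(BJ)/def2-SVP to M06-2X/6-311+G(d,p)//B3LYP-D3(BJ)/def2-SVP, in electronic energy in the gas phase, raises the barrier, counted from the separated molecules, by 3.2 kcal/mol. The last entry is the two sides of the step again, with a reaction energy of -33.2 kcal/mol in electronic energy between the separate, relaxed molecules of the two sides at M06-2X/6-311+G(d,p)//B3LYP-D3(BJ)/def2-SVP in the gas phase.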